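How far does the barrier of this step differ when its saddle point is taken to other levels of theory?

Let's begin with the groups on the reacting atoms, and here is the reaction they belong to: `C[C:7]1(C)[N:1]=[N:5][C:3](OC(F)(F)F)(OC(F)(F)F)[O:8]1>>C[C-:7](C)[O+:8]=[C:3](OC(F)(F)F)OC(F)(F)F.[N:1]#[N:5]`. The reactant is a five-membered ring. C7 carries two methyl groups, and it is bonded to O8 and N1. C3 carries two trifluoromethoxy groups, and it is bonded to O8 and N5. Between those two carbons, N1 and N5 are joined by a double bond as drawn.

As drawn, from left to right, this step is a loss of dinitrogen from a 2,5-dihydro-1,3,4-oxadiazole to a short-lived carbonyl ylide.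

Two bonds break in this step, C3-N5 and N1-C7. The two nitrogen atoms leave as dinitrogen, and N5-N1 is drawn as a triple bond there. The other product keeps its oxygen between the two carbons, with C3-O8 now drawn as a double bond, a formal negative charge on C7 and a formal positive charge on O8.

So there are some open questions. How high is the saddle point on the way to those products? What lies between the two sides of the reaction? And what do other levels give for these structures?

The saddle point and the minima on both sides were optimised at B3LYP-D3(BJ)/def2-SVP, and every other level is a single point on those geometries. The level is B3LYP-D3(BJ)/def2-SVP in the gas phase and the energies are given in electronic energy, unless something else is named; a barrier is counted from the reactant at its lowest located minimum. For this step, the calculation finds a barrier of 30.4 kcal/mol in electronic energy above the reactant at its lowest located minimum at B3LYP-D3(BJ)/def2-SVP in the gas phase. The two sides of the reaction are separated by a reaction energy of 29.7 kcal/mol in electronic energy between the separate, relaxed molecules of the two sides at B3LYP-D3(BJ)/def2-SVP in the gas phase.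

Now take the next level in line, B3LYP-D3(BJ)/6-31G(d), which has the same name in front of the slash and another basis set behind it. What does it give? Its answer for the ring is a barrier of 31.4 kcal/mol in electronic energy above the reactant at its lowest located minimum at B3LYP-D3(BJ)/6-31G(d)//B3LYP-D3(BJ)/def2-SVP in the gas phase. For the two sides, it gives a reaction energy of 32.0 kcal/mol in electronic energy between the separate, relaxed molecules of the two sides at B3LYP-D3(BJ)/6-31G(d)//B3LYP-D3(BJ)/def2-SVP in the gas phase. Set against B3LYP-D3(BJ)/def2-SVP, B3LYP-D3(BJ)/6-31G(d)//B3LYP-D3(BJ)/def2-SVP moves the barrier, counted from the reactant at its lowest located minimum, by 1.0 kcal/mol, which counts as about the same, both in electronic energy in the gas phase.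

The next level, B3LYP/6-31G(d), keeps that basis set and leaves out the dispersion term. Here the ring has a barrier of 31.2 kcal/mol in electronic energy above the reactant at its lowest located minimum at B3LYP/6-31G(d)//B3LYP-D3(BJ)/def2-SVP in the gas phase. The two sides come with a reaction energy of 26.9 kcal/mol in electronic energy between the separate, relaxed molecules of the two sides at B3LYP/6-31G(d)//B3LYP-D3(BJ)/def2-SVP in the gas phase. Set against B3LYP-D3(BJ)/def2-SVP, B3LYP/6-31G(d)//B3LYP-D3(BJ)/def2-SVP moves the barrier, counted from the reactant at its lowest located minimum, by 0.8 kcal/mol, which counts as about the same, both in electronic energy in the gas phase.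

That leaves M06-2X/def2-TZVP, whose name is another one on both sides of the slash. What does the ring have there? The calculation arrives at a barrier of 35.8 kcal/mol in electronic energy above the reactant at its lowest located minimum at M06-2X/def2-TZVP//B3LYP-D3(BJ)/def2-SVP in the gas phase. Between the two sides stands a reaction energy of 28.8 kcal/mol in electronic energy between the separate, relaxed molecules of the two sides at M06-2X/def2-TZVP//B3LYP-D3(BJ)/def2-SVP in the gas phase. Set against B3LYP-D3(BJ)/def2-SVP, M06-2X/def2-TZVP//B3LYP-D3(BJ)/def2-SVP raises the barrier, counted from the reactant at its lowest located minimum, by 5.4 kcal/mol, both in electronic energy in the gas phase.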